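The bonds to make and to break can be read straight off the reaction as drawn: `CC(C)[C:9]#[CH:8].Cl[B:2](Cl)[Cl:6]>>CC(C)/[C:9](=[CH:8]/[Cl:6])[B:2](Cl)Cl`. As drawn, from left to right, this step is a haloboration of an alkyne, boron and the halogen adding to one side over four centres. On the left stands a terminal alkyne, its triple bond running between C9 and C8. C9 carries an isopropyl group and C8 carries one hydrogen. The second molecule is boron trichloride, with three chlorines on B2, one of them labelled Cl6. On the right stands one molecule, a chlorinated alkene with a dichloroboryl group. The new bonds are C9-B2 and C8-Cl6, and B2-Cl6 breaks: Cl6 passes from boron to C8. C9-C8 drops to a double bond. In the product C9 bears the isopropyl group and B2, which now holds two chlorines, while C8 bears its hydrogen and Cl6. As drawn, Cl6 stands cis to B2 across that double bond. One set of geometries, optimised at B3LYP-D3(BJ)/def2-SVP, serves both levels; a reaction energy is the difference between the separate, relaxed molecules of the two sides; the comparison is of electronic energies in the gas phase. This step's reaction energy is -18.8 kcal/mol at B3LYP-D3(BJ)/def2-SVP and -15.4 kcal/mol at B3LYP-D3(BJ)/def2-TZVP: a shift of +3.4 kcal/mol. Among the 62 steps counted for this class, the median shift is +3.1 kcal/mol, with eight of ten between +2.4 kcal/mol and +4.0 kcal/mol; this step, one of those counted, lies inside that span. For a further step in this class, its reaction energy at B3LYP-D3(BJ)/def2-SVP plus 3.1 kcal/mol stands for the one at B3LYP-D3(BJ)/def2-TZVP, with a margin of 0.9 kcal/mol, as far as that span reaches from the median; the margin tells how well the one level can stand in for the other in this class, not how accurate either is. Worked on this step, -18.8 kcal/mol plus 3.1 kcal/mol makes -15.7 kcal/mol; at B3LYP-D3(BJ)/def2-TZVP the calculation gives -15.4 kcal/mol; the difference, 0.3 kcal/mol, is inside the margin.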